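Which bonds have to be made and broken in `C[S@:9](=[O:2])[CH:8]1CCC(C#N)(C#N)C[CH2:1]1>>C[S:9][OH:2].N#CC1(C#N)CC[CH:8]=[CH:1]C1`? As drawn, from left to right, this step is a sulfoxide syn elimination.

Two bonds break, H1-C1 and C8-S9, and one forms, H1-O2. H1 passes from C1 to O2.

What does the reactant carry at these atoms? It is a cyclohexane ring with a methyl sulfoxide group on C8. S9 is bonded to a methyl group, O2 and C8, and its configuration is drawn as defined. C8 carries one hydrogen, and C1 is a methylene carbon with H1 as one of its two hydrogens. Two cyano groups share a single ring carbon, joined through one methylene to C1 and through two methylenes to C8.

What do the products look like? The sulfur fragment is methanesulfenic acid, with S9 bonded to the methyl group and O2, and O2 bonded to the former H1. The sulfur-oxygen bond, drawn double in the reactant, is drawn single in the acid. The other product is a cyclohexene: C1-C8 rises to a double bond, and C1 and C8 each carry one hydrogen.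

Barriers are told in electronic energy, at B3LYP-D3(BJ)/def2-SVP; a barrier is counted from the reactant at its lowest located minimum; every structure stays as optimised in the gas phase; a solvent model changes the energy alone. For this step the calculation gives a barrier of 27.6 kcal/mol in a conductor-like polarizable continuum model of acetonitrile and of 27.0 kcal/mol in the SMD (solvation model based on density) continuum model of acetonitrile; the shift with the change of model is -0.6 kcal/mol. Across the 117 steps counted in this class, the median shift of the barrier is -0.7 kcal/mol; eight of ten lie between -1.0 kcal/mol and -0.4 kcal/mol; this step is not one of the counted; it lies within that span. As for a further step of this class, the barrier in the SMD model of acetonitrile is estimated as the one in the conductor-like model of acetonitrile less 0.7 kcal/mol, plus or minus 0.3 kcal/mol, the farthest that the span runs from its median; the margin is as wide as the shift scatters in the class and says nothing of a model's accuracy. This step's barrier by the rule is 27.6 kcal/mol less 0.7 kcal/mol, which is 26.9 kcal/mol; computed in the SMD model of acetonitrile, the barrier is 27.0 kcal/mol, a distance of 0.1 kcal/mol, inside the margin; the barrier in the conductor-like model of acetonitrile, left as it is, lies 0.6 kcal/mol from the value computed in the SMD model of acetonitrile. On the same geometries the more reliable ωB97M-V/def2-TZVP puts this step's gas-phase barrier 10.8 kcal/mol higher than B3LYP-D3(BJ)/def2-SVP does.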